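Before any calculation, all that can be seen is the drawn reaction, `C[CH:8](C)[NH:1]C#N>>C[C:8](C)=[N:1]C#N.[H][H]`. The forecaster had no energy, no length and no charge to go on. The structures show C8 bonded to N1, two methyl groups and H8 on C8, and H1 and the cyano group on N1. H1-H8 forms, C8-H8 and N1-H1 break, and C8-N1 rises to a double bond. C8, H8, H1 and N1 make up a ring of four atoms at the transition state.

The forecaster reasoned that a four-center loss of dihydrogen would be strongly forbidden in the orbital sense, and that this would weigh on the barrier whatever the substituents. It reasoned that the two methyl groups on C8 would stabilise the partial positive character there and lower the barrier somewhat. The forecaster expected the cyano group to make H1 more acidic, and it thought that the group would also stabilise the product by conjugation with the forming imine. The forecaster concluded that these effects would modulate the barrier only modestly. The forecaster judged the reaction to be roughly thermoneutral to mildly endothermic, and it pictured both breaking bonds strongly stretched at the saddle point. It concluded that the transition state should be central. The forecaster reasoned that the polar N1-H1 bond would break more readily, and that it would be stretched less than C8-H8 at the transition state.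

What follows is electronic energy at ωB97M-V/def2-TZVP on geometries from B3LYP-D3(BJ)/def2-SVP in the gas phase wherever nothing else is named, with each barrier counted from the minimum at the reactant end of the path. The climb to the saddle point comes out as a 92.2 kcal/mol barrier in electronic energy above the minimum at the reactant end of the path at ωB97M-V/def2-TZVP//B3LYP-D3(BJ)/def2-SVP in the gas phase. The blind forecast of 88.0 kcal/mol for the barrier in electronic energy above the minimum at the reactant end of the path at ωB97M-V/def2-TZVP//B3LYP-D3(BJ)/def2-SVP in the gas phase came out 4.2 kcal/mol too low. Across the whole step, the calculation reports a reaction energy of 26.7 kcal/mol in electronic energy between the minima at the two ends of the path at ωB97M-V/def2-TZVP//B3LYP-D3(BJ)/def2-SVP in the gas phase. At this level the reaction is more endothermic than the forecaster expected.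

The geometry comes next. The optimised reactant has C8-H8 at 1.11 Å at the reactant end of the path, and the saddle point has C8-H8 at 1.46 Å at the transition state. The forecast of 1.52 Å for C8-H8 came out 0.06 Å too long, which counts as a hit. The other breaking bond starts with N1-H1 at 1.02 Å at the reactant end of the path and reaches the saddle point with N1-H1 at 1.46 Å at the transition state. The forecast of 1.38 Å for N1-H1 came out 0.08 Å too short, which counts as a hit. But the guess that N1-H1 would be stretched less than C8-H8 does not hold: N1-H1 has lengthened more. The new bond appears with H1-H8 at 1.01 Å, set against H1-H8 at 0.76 Å at the product end of the path.

Charges are IAO charges and bond orders are Wiberg bond orders in the IAO basis, at B3LYP-D3(BJ)/def2-SVP. The bond order of C8-H8 at the transition state, 0.39, is larger than that of N1-H1, 0.19. The same structure has a bond order of 0.26 for H1-H8 at the transition state and a bond order of 1.04 for C8-N1. For the hydrogen leaving carbon, the calculation pairs a charge of 0.12 e on H8 at the reactant end of the path with a charge of -0.01 e on H8 at the transition state. Its neighbour shows a charge of 0.04 e on C8 at the reactant end of the path and then a charge of 0.21 e on C8 at the transition state. At the other end of the ring stand a charge of -0.35 e on N1 at the reactant end of the path and then a charge of -0.48 e on N1 at the transition state, and the hydrogen there has a charge of 0.28 e on H1 at the reactant end of the path and then a charge of 0.32 e on H1 at the transition state.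

How far has each bond come? C8-H8 stands at 58% of its change in bond order, N1-H1 stands at 78% of its change in bond order, and H1-H8 stands at 26% of its change in bond order. Along the path the bonds change in one stage. The three forming and breaking bonds have made 54% of their change in bond order on average at the transition state. The blind forecast that the transition state would be central holds: the transition state is central.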